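`C[N+:2](C)([CH2-:1])[CH2:9][CH:4](C)C`

N2 is an ammonium nitrogen carrying two methyl groups, the negatively charged methylene carbon C1 and the methylene carbon C9, and C9 is joined to C4, which bears two methyl groups and H4: `C[N+:2](C)([CH2-:1])[CH2:9][CH:4](C)C>>C[N:2](C)[CH3:1].C[C:4](C)=[CH2:9]`. The step drawn here, read from left to right, is an alpha',beta elimination of a free ammonium ylide over five centres, the ylide carbon taking the beta hydrogen, giving an alkene and a tertiary amine. The formal plus on N2 and the formal minus on C1 sit on neighbouring atoms, and the reactant has no net charge. H4 passes from C4 to C1: H4-C4 breaks and H4-C1 forms, which turns C1 into a methyl group. C9-N2 breaks as well, leaving N2 neutral with three methyl groups on it, and that product is trimethylamine. C4-C9 rises to a double bond, with C9 as the methylene end and the two methyl groups on C4, and that product is isobutene. Neither product carries a formal charge. Nothing was optimised in a solvent model: the gas-phase geometries are kept, and the energy in such a model is computed on them as they are; each barrier stands above the reactant at its lowest located minimum; all barriers rest on electronic energies from B3LYP-D3(BJ)/def2-SVP. This step has a barrier of 5.2 kcal/mol in the gas phase and one of 11.0 kcal/mol in a conductor-like polarizable continuum model of acetonitrile, and the shift is +5.8 kcal/mol. Among the steps counted for the class, 35 in all, the median shift of the barrier is +6.3 kcal/mol; eight of ten lie between +4.5 kcal/mol and +7.9 kcal/mol; this step is one of the counted; it lies within that span. As for a further step of this class, the class's rule gives that step's barrier in the conductor-like model of acetonitrile as the one in the gas phase plus 6.3 kcal/mol, in most cases within 1.8 kcal/mol, the span's greatest distance from the median; what the margin covers is the shift's spread among the counted steps, not a model's error. With this step's own numbers the rule reads 5.2 kcal/mol plus 6.3 kcal/mol, or 11.5 kcal/mol, beside 11.0 kcal/mol computed in the conductor-like model of acetonitrile; the gap, 0.5 kcal/mol, lies inside the margin; without the 6.3 kcal/mol of the rule the gap is 5.8 kcal/mol.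

How often such an estimate holds was counted on some computed cases of the class; for further cases it may hold less often.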